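The case starts from one triene, `CC(C)/[C:1]([CH:9]=[CH2:8])=[CH:2]/[CH:4]=[CH:7]\[CH3:6]`. Read along the chain, three double bonds (C9-C8, C2-C1 and C7-C4) alternate with two single bonds (C1-C9 and C4-C2). C6 is a methyl group on C7, and it carries the migrating hydrogen H6. C1 bears an isopropyl group and the vinyl group of C9 and C8, and it has no hydrogen of its own as drawn. C8 is a methylene end with no substituent.

Two hydrogen shifts start from this one structure, and both take H6 off C6. The one-seven hydrogen shift to ZZ-alkenes carries it to the end of the chain: `CC(C)/[C:1]([CH:9]=[CH2:8])=[CH:2]/[CH:4]=[CH:7]\[CH3:6]>>CC(C)[C:1](=[CH:9]/[CH3:8])/[CH:2]=[CH:4]\[CH:7]=[CH2:6]`. H6-C6 breaks and H6-C8 forms. C6-C7, C4-C2 and C1-C9 each rise to a double bond, while C7-C4, C2-C1 and C9-C8 each drop to a single bond. The product is again a triene, now with a methyl group at C8 and a methylene end at C6.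

The one-five hydrogen shift to Z-alkene lands H6 on C1: `C=C/[C:1](C(C)C)=[CH:2]\[CH:4]=[CH:7]/[CH3:6]>>C=C[C@@H:1](C(C)C)/[CH:2]=[CH:4]\[CH:7]=[CH2:6]`. Here H6-C6 breaks and H6-C1 forms. C6-C7 and C4-C2 rise to a double bond, and C7-C4 and C2-C1 drop to a single bond. C1 ends with four single bonds, to the former H6, the isopropyl group, the vinyl group and C2, and the vinyl group stands apart from the new diene of C2, C4, C7 and C6.

The forecaster reasoned that the one-five path would pay for the two groups on C1 and for the loss of conjugation to the vinyl group. It reasoned that the one-seven path would pay for neither, with H6 landing on the open end at C8 and the product remaining a conjugated triene. The forecaster expected that the one-seven path would have the lower barrier, and it guessed the size of the gap between the two.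

Here the level is ωB97M-V/def2-TZVP//B3LYP-D3(BJ)/def2-SVP in the gas phase, energies are told in electronic energy and a barrier is measured from the reactant at its lowest located minimum, save where something else is named. The blind forecast that the one-seven hydrogen shift to ZZ-alkenes path would have the lower barrier holds: the barrier in electronic energy above the reactant at its lowest located minimum at ωB97M-V/def2-TZVP//B3LYP-D3(BJ)/def2-SVP in the gas phase on the one-seven hydrogen shift to ZZ-alkenes path, 28.4 kcal/mol, is lower than that on the one-five hydrogen shift to Z-alkene path, 42.4 kcal/mol. As to the size of the gap, the blind forecast of 8.0 kcal/mol for the gap by which the one-seven hydrogen shift to ZZ-alkenes path would lie below the other, both barriers taken in electronic energy above the reactant at its lowest located minimum at ωB97M-V/def2-TZVP//B3LYP-D3(BJ)/def2-SVP in the gas phase, came out 6.0 kcal/mol too small.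

The one-seven hydrogen shift to ZZ-alkenes path is favoured over the one-five hydrogen shift to Z-alkene path, of the paths computed. In the calculation, the barrier in electronic energy above the reactant at its lowest located minimum at ωB97M-V/def2-TZVP//B3LYP-D3(BJ)/def2-SVP in the gas phase of the one-five hydrogen shift to Z-alkene path lies 14.0 kcal/mol above that of the one-seven hydrogen shift to ZZ-alkenes path. As for the end points of the two shifts, the reaction energy in electronic energy between the reactant and the product, each at its lowest located minimum at ωB97M-V/def2-TZVP//B3LYP-D3(BJ)/def2-SVP in the gas phase on the one-seven hydrogen shift to ZZ-alkenes path, -0.6 kcal/mol, is lower than that on the one-five hydrogen shift to Z-alkene path, 4.5 kcal/mol. For a second reading of the two barriers, the barrier in electronic energy above the reactant at its lowest located minimum at B3LYP-D3(BJ)/def2-SVP in the gas phase on the one-seven hydrogen shift to ZZ-alkenes path, 22.5 kcal/mol, is lower than that on the one-five hydrogen shift to Z-alkene path, 40.7 kcal/mol.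

The two saddle points come next. Charges are IAO charges and bond orders are Wiberg bond orders in the IAO basis, at B3LYP-D3(BJ)/def2-SVP. On the way from C6 to C8, the saddle point shows 1.38 Å for H6-C8 and 1.37 Å for H6-C6 at the transition state of the one-seven hydrogen shift to ZZ-alkenes path. At the transition state of the one-seven hydrogen shift to ZZ-alkenes path, H6-C6 and H6-C8 are about equally far along. On the way from C6 to C1, the saddle point shows 1.47 Å for H6-C1 and 1.44 Å for H6-C6 at the transition state of the one-five hydrogen shift to Z-alkene path. H6-C6 and H6-C1 are about equally far along at the transition state of the one-five hydrogen shift to Z-alkene path. The transition state is central in both paths.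

Set side by side, the two structures can be compared at the carbon that H6 leaves. There, the charge on C6 at the transition state of the one-seven hydrogen shift to ZZ-alkenes path, -0.33 e, and that at the transition state of the one-five hydrogen shift to Z-alkene path, -0.34 e, are about the same. For the bond that breaks on both paths, H6-C6 at the transition state of the one-seven hydrogen shift to ZZ-alkenes path, 1.37 Å, is shorter than that bond at the transition state of the one-five hydrogen shift to Z-alkene path, 1.44 Å.

Does the H6-C6 distance at the transition state go along with the barrier in this pair?

In this pair the lower barrier in electronic energy above the reactant at its lowest located minimum at ωB97M-V/def2-TZVP//B3LYP-D3(BJ)/def2-SVP in the gas phase goes with the shorter H6-C6 distance at the transition state.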